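Which groups stand on the reacting atoms of `COC(=O)[C:7]#[N+:8][S-:5].CC[C:4]#[C:1]C(=O)OC>>CC[c:4]1[c:7](C(=O)OC)[n:8][s:5][c:1]1C(=O)OC`? In the sulfur-bearing molecule a methyl ester group stands on C7, and C7 is triply bonded to N8; N8 in turn is bonded to S5, a terminal sulfur. N8 bears a formal positive charge and S5 a formal negative charge. That molecule is a nitrile sulfide. In the other molecule an ethyl group stands on C4 and a methyl ester group on C1, and C4-C1 is the triple bond of an alkyne between them.

Which atoms can take up new bonds? The sulfur-bearing molecule offers a chain of three atoms, C7, N8 and S5, with C7 and S5 at its ends. The alkyne offers two atoms, C4 and C1. Three atoms and two atoms can close to a five-membered ring, and the product as drawn is such a ring, an isothiazole.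

Which end meets which? The product ring settles it: C7-C4 is a new bond and S5-C1 is a new bond. The ethyl-bearing C4 therefore stands next to C7 with its ester group, and the ester-bearing C1 stands next to S5. Going round the ring, one passes S5, N8, C7, C4 and C1. C4 lies between the two ester-bearing carbons, and N8 and S5 carry no substituent.

What becomes of the triple bonds? C7-N8 and C4-C1 are triple bonds on the left of the arrow and ring bonds on the right. Both new bonds form in the same step, and no bond breaks, so every atom of both molecules stays in the product. The formal charges on N8 and S5 are gone in the product as drawn.

Energies are electronic, at B3LYP-D3(BJ)/def2-SVP; the barrier is counted from the complex of the two partners; each number in a solvent rests on single points at the gas-phase geometries and is set against the gas phase; 0.5 kcal/mol or less counts as about the same. The calculation finds a barrier of 10.7 kcal/mol in the gas phase for this step.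

In the conductor-like model acetonitrile raises the barrier by 1.4 kcal/mol and toluene raises it by 0.7 kcal/mol. In SMD acetonitrile raises the barrier by 1.8 kcal/mol and toluene raises it by 1.4 kcal/mol. Between the conductor-like model and SMD the barrier differs most for toluene: by 0.7 kcal/mol, SMD's being the higher.

By charge is meant the IAO charge. The labelled atoms are C7, N8 and S5 of the sulfur-bearing molecule and C4 and C1 of the alkyne: C7-C4 and S5-C1 form, and the triple bonds C7-N8 and C4-C1 become ring bonds. At the transition state the labelled atoms bear 0.15 e more charge, signs aside, than at the reactant end of the path. Of every 100 steps computed alike whose labelled atoms bear over 0.10 e more charge, signs aside, at the transition state, acetonitrile in the conductor-like model lowers the barrier in 64, leaves it about the same in 21 and raises it in 15: this step is one of the 15 with the higher barrier; in SMD acetonitrile raises this step's barrier.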